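A: Read the drawn reactant, `[H]/N=[CH:7]/[N@H+:2](C)[O-:9]`. C7 carries a hydrogen and is doubly bonded to an imine nitrogen. N2, drawn with a positive charge, bears a methyl group, a hydrogen and the negatively charged O9.

B: And the product, `[H]/N=[CH:7]\[O:9][NH:2]C`?

A: There C7 is bonded to O9, and N2 is drawn neutral with its methyl group and hydrogen. Between the two pictures C7-O9 forms and N2-C7 breaks, while the nitrogen-oxygen link is drawn on both sides. The reacting atoms make a ring of three atoms at the transition state.

B: What would one say from the structures alone?

A: The forecaster reasoned that the product, with the charge separation gone, should be much more stable than the reactant. It reasoned that the saddle point should therefore come early, and that the barrier should not be large for a three-membered rearrangement. The forecaster thought that the imine nitrogen could support the migrating carbon. It expected N2-C7 to be weakened by the cationic nitrogen and clearly stretched. It expected C7-O9 to be longer still, so that the breaking bond should be further along than the forming one.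

B: Then whose numbers do we use?

The energies are electronic energies at B3LYP-D3/TZVP in the gas phase, each side as the set optimised it: the energies and the saddle point come from the RGD1 data set, which assigned the saddle point to this reaction with a trained classifier and reports no path followed from it at a DFT level. Ours are the bond orders (Wiberg, IAO basis) and the IAO charges, at B3LYP-D3(BJ)/def2-SVP on the set's geometries.

A: The optimised triangle has C7-O9 at 1.64 Å and N2-C7 at 1.64 Å at the transition state.

B: How does that sit with the distance foreseen for the forming bond?

A: The forecast of 1.95 Å for C7-O9 was 0.31 Å too long. For the breaking bond, the forecast of 1.85 Å for N2-C7 was 0.21 Å too long.

B: How much bonding does each hold there?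

A: The analysis gives a bond order of 0.59 for C7-O9 and a bond order of 0.61 for N2-C7. As shares of change: C7-O9 stands at 49% of its change in bond order, and N2-C7 stands at 34% of its change in bond order.

B: Which of the two has come further?

A: The blind forecast that N2-C7 would be further along than C7-O9 at the transition state has the numbers leaning against it: they put C7-O9 ahead, though not by enough on every measure for a firm call.

B: And where does the saddle point stand between the two sides?

A: On average the two forming and breaking bonds stand at 41% of their change in bond order at the transition state, and this is a central transition state.

B: How high is the climb?

A: The calculation finds a 28.6 kcal/mol barrier above the reactant. On that height, the blind forecast of 21.0 kcal/mol for the barrier was 7.6 kcal/mol too low.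

B: How do the two sides compare?

A: The step has a reaction energy of -24.1 kcal/mol.

B: And the way back?

A: It faces a reverse barrier above the product that comes to 52.8 kcal/mol.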